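The forecaster could see the structures and which bonds change, and it could see no computed number. The step as drawn is `COC(=O)[c:4]1o[cH:1][cH:6][cH:2]1.C/[N:7]=[CH:9]/C1CC1>>COC(=O)[C@@:4]12O[C@@H:1]([CH:6]=[CH:2]1)[N:7](C)[C@H:9]2C1CC1`. The step drawn here, read from left to right, is a hetero-Diels-Alder reaction of a diene with a heterodienophile. Partner A is `COC(=O)[c:4]1[cH:2][cH:6][cH:1]o1`, which bears C1, C2, C4 and C6, and partner B is `C/[N:7]=[CH:9]/C1CC1`, which bears N7 and C9.

Any chemist can read the drawing. The ring of partner A has five atoms: C1, C6, C2, C4 and the oxygen. The ester group stands on C4, and C1 carries only hydrogen. On partner B, C9 carries the cyclopropyl group and N7 carries the methyl group. Two bonds form, C4-C9 and C1-N7. C9-N7 drops to a single bond, and C2-C6 rises to a double bond. C4-C2 and C6-C1 each drop to a single bond. The oxygen stays bonded to C1 and C4 in the product.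

The forecaster reasoned that the ring of partner A would have to give up its special stabilization. It thought a neutral imine a poor partner for such a ring closure. The forecaster reasoned that the ester on C4 and the groups on partner B would leave neither partner strongly polarized toward the other. It expected a mediocre orbital match. The forecaster inferred its figure for the barrier from these points.

On the lengths, the forecaster reasoned that the groups on C4 and C9 would hold that pair apart. It expected a shorter C1-N7, with a ring carbon free of substituents at one end and a nitrogen at the other. The forecaster argued that a reaction only modestly downhill would have its transition state roughly midway along the path.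

Turning to the computed structures, what follows is electronic energy at ωB97M-V/def2-TZVP on geometries from B3LYP-D3(BJ)/def2-SVP in the gas phase, with each barrier counted from the separated molecules, wherever nothing else is named. The saddle point between the two sides has a single imaginary frequency of 501i cm-1. The path runs in one stage. Level after level on the same structures (the saddle point and the minima on both sides, from B3LYP-D3(BJ)/def2-SVP), the barrier in electronic energy above the separated molecules in the gas phase reads 27.4 kcal/mol at B3LYP-D3(BJ)/def2-SVP, 38.9 kcal/mol at B3LYP/6-31G(d), 27.6 kcal/mol at B3LYP-D3(BJ)/6-31G(d), 32.7 kcal/mol at B3LYP-D3(BJ)/def2-TZVP and 30.9 kcal/mol at ωB97M-V/def2-TZVP. The blind forecast of 31.0 kcal/mol for the barrier in electronic energy above the separated molecules at ωB97M-V/def2-TZVP//B3LYP-D3(BJ)/def2-SVP in the gas phase was 0.1 kcal/mol too high, which counts as a hit. For the overall balance of the step, the calculation has a reaction energy that comes to 0.2 kcal/mol between the separate, relaxed molecules of the two sides, in electronic energy at ωB97M-V/def2-TZVP//B3LYP-D3(BJ)/def2-SVP in the gas phase.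

Reaching the saddle point takes 32.2 kcal/mol of electronic energy to distort partner A into its transition-state shape at B3LYP-D3(BJ)/def2-SVP in the gas phase. On the other side stands 14.7 kcal/mol of electronic energy to distort partner B into its transition-state shape at B3LYP-D3(BJ)/def2-SVP in the gas phase. Opposite these stands an electronic interaction energy of -19.4 kcal/mol between the two distorted partners at the transition state at B3LYP-D3(BJ)/def2-SVP in the gas phase.

Now the geometry of that saddle point, which has C4-C9 at 2.25 Å at the transition state. The forecast of 2.25 Å for C4-C9 was exactly right, which counts as a hit. The second forming bond appears as C1-N7 at 1.77 Å. The forecast of 2.10 Å for C1-N7 was 0.33 Å too long. The finished bonds come to C4-C9 at 1.58 Å at the product end of the path and C1-N7 at 1.48 Å.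

How far have the bonds come? Bond orders are Wiberg bond orders in the IAO basis and charges are IAO charges, at B3LYP-D3(BJ)/def2-SVP. The two forming bonds carry a C4-C9 bond order of 0.36 at the transition state and a C1-N7 bond order of 0.62. C4-C9 stands at 40% of its change in bond order, and C1-N7 stands at 64% of its change in bond order. The two forming bonds have made 52% of their change in bond order on average. Alongside that comes a synchronicity of 0.77 at the transition state. At the transition state, C4-C9 is less advanced than C1-N7. The blind forecast that the transition state would be central holds: the transition state is central.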